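`[CH2:1]=[N+:5]=[N-:6].COC(OC)[C:4]1=[CH:9]CCC1`

The ring in which the bonds change holds five atoms at the saddle point, C1, N5, N6, C9 and C4, and the step that builds it is drawn as `[CH2:1]=[N+:5]=[N-:6].COC(OC)[C:4]1=[CH:9]CCC1>>COC(OC)[C@:4]12CCC[C@H:9]1[N:6]=[N:5][CH2:1]2`. As drawn, from left to right, this step is a 1,3-dipolar cycloaddition of a diazo compound to an alkene.

Which bonds have to change around that ring? C1 is the methylene carbon of the diazo molecule, bonded to N5, and N5 is bonded to the terminal N6. C4 and C9 are the two alkene carbons of a ring of five carbons. C4 carries a carbon with two methoxy groups, and C9 carries a hydrogen. Two bonds form, C1-C4 and N6-C9. C1-N5 drops to a single bond, and C4-C9 drops to a single bond.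

At what level was the geometry found? The saddle point and the minima on both sides were optimised at B3LYP-D3(BJ)/def2-SVP. Every other level in this account is a single point on those geometries. That leaves three questions open. How high is the barrier at the geometry's own level? What do the other levels give for the same saddle point? And how far does each stand from the geometry's own level?

Start with the geometry's own level. Unless the sentence names something else, read every energy as electronic energy at B3LYP-D3(BJ)/def2-SVP in the gas phase and every barrier as measured from the separated molecules. For the approach of the diazo carbon and the terminal nitrogen to the alkene, the calculation finds a barrier that comes to 11.5 kcal/mol above the separated molecules, in electronic energy at B3LYP-D3(BJ)/def2-SVP in the gas phase.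

What do the other levels give? The first single point yields a barrier that comes to 20.6 kcal/mol above the separated molecules, in electronic energy at B3LYP/def2-SVP//B3LYP-D3(BJ)/def2-SVP in the gas phase. A change of basis set brings a barrier that comes to 10.1 kcal/mol above the separated molecules, in electronic energy at B3LYP-D3(BJ)/6-31G(d)//B3LYP-D3(BJ)/def2-SVP in the gas phase. With a third basis set the step has a barrier that comes to 14.8 kcal/mol above the separated molecules, in electronic energy at B3LYP-D3(BJ)/def2-TZVP//B3LYP-D3(BJ)/def2-SVP in the gas phase. The last single point, under another functional, comes out with a barrier that comes to 15.6 kcal/mol above the separated molecules, in electronic energy at ωB97M-V/def2-TZVP//B3LYP-D3(BJ)/def2-SVP in the gas phase.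

And the far side of the saddle point, where the fused product lies? Here the geometry's own level gives a reaction energy that comes to -35.3 kcal/mol between the separate, relaxed molecules of the two sides, in electronic energy at B3LYP-D3(BJ)/def2-SVP in the gas phase. The first single point yields a reaction energy that comes to -26.5 kcal/mol between the separate, relaxed molecules of the two sides, in electronic energy at B3LYP/def2-SVP//B3LYP-D3(BJ)/def2-SVP in the gas phase. The second brings a reaction energy that comes to -38.9 kcal/mol between the separate, relaxed molecules of the two sides, in electronic energy at B3LYP-D3(BJ)/6-31G(d)//B3LYP-D3(BJ)/def2-SVP in the gas phase. The third has a reaction energy that comes to -30.1 kcal/mol between the separate, relaxed molecules of the two sides, in electronic energy at B3LYP-D3(BJ)/def2-TZVP//B3LYP-D3(BJ)/def2-SVP in the gas phase. The last comes out with a reaction energy that comes to -40.4 kcal/mol between the separate, relaxed molecules of the two sides, in electronic energy at ωB97M-V/def2-TZVP//B3LYP-D3(BJ)/def2-SVP in the gas phase.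

How far, then, does each barrier stand from the geometry's own level? Taking the levels in the same order, with B3LYP-D3(BJ)/def2-SVP as the reference, B3LYP/def2-SVP//B3LYP-D3(BJ)/def2-SVP gives a barrier, counted from the separated molecules, that is 9.1 kcal/mol higher, in electronic energy in the gas phase. Next, with B3LYP-D3(BJ)/def2-SVP as the reference, B3LYP-D3(BJ)/6-31G(d)//B3LYP-D3(BJ)/def2-SVP gives a barrier, counted from the separated molecules, that is 1.4 kcal/mol lower, in electronic energy in the gas phase. For the third single point, with B3LYP-D3(BJ)/def2-SVP as the reference, B3LYP-D3(BJ)/def2-TZVP//B3LYP-D3(BJ)/def2-SVP gives a barrier, counted from the separated molecules, that is 3.3 kcal/mol higher, in electronic energy in the gas phase. Last of all, with B3LYP-D3(BJ)/def2-SVP as the reference, ωB97M-V/def2-TZVP//B3LYP-D3(BJ)/def2-SVP gives a barrier, counted from the separated molecules, that is 4.1 kcal/mol higher, in electronic energy in the gas phase.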